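The isopropyl member is `CC(C)[N+:4]([B-:2](F)(F)[CH2:7][CH:3]=[CH2:6])=[CH2:5]>>CC(C)[N:4]([B:2](F)F)[CH2:5][CH2:6][CH:3]=[CH2:7]`, and the cyclobutyl member is `F[B-:2](F)([CH2:7][CH:3]=[CH2:6])[N+:4](C1CCC1)=[CH2:5]>>F[B:2](F)[N:4](C1CCC1)[CH2:5][CH2:6][CH:3]=[CH2:7]`. The two reactions shown share their class: either one, taken from left to right as drawn, is a transfer of the allyl group from boron to the imine carbon within the adduct of an allylborane with an imine, over a ring of six, giving an aminoborane.

Both the isopropyl member and the cyclobutyl member change the same labelled atoms in the same way: B2, N4, C5, C6, C3 and C7. On the left-hand side of each reaction stands one molecule with two formal charges. B2 carries two fluorines, a formal negative charge and an allyl group bound through C7, and it is bonded to N4, which bears a formal positive charge and a double bond to the methylene carbon C5. On the right-hand side stands one neutral molecule. There B2 has three neighbours, two fluorines and N4, and a chain of four carbons, C5, C6, C3 and C7, hangs on N4. The C6-C5 bond is new on the right-hand side, and the C7-B2 bond is gone. The N4-C5 bond drops to a single bond, the C6-C3 bond drops to a single bond, and the C3-C7 bond rises to a double bond. The one group changed between the members is the group on N4: isopropyl in the isopropyl member, cyclobutyl in the cyclobutyl member. On both sides of each reaction it sits on N4, an atom whose bonds change, and it is bound there through a carbon bearing one hydrogen.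

The reaction energies compared are electronic ones, for the gas phase; a difference of 1.0 kcal/mol or less is too close to call; above that, the lower reaction energy is the more negative or less positive one; for both members the reaction energy is taken between the reactant and the product, each at its lowest located minimum, right-hand side less left-hand side; the structures of reactants and products were optimised once, at B3LYP-D3(BJ)/def2-SVP, and both levels use them. For the reaction energy at M06-2X/def2-TZVP the calculation returns -25.3 kcal/mol for the isopropyl member and -22.5 kcal/mol for the cyclobutyl member, so that the isopropyl member lies 2.8 kcal/mol lower. The isopropyl member's reaction energy at ωB97M-V/def2-TZVP amounts to -25.1 kcal/mol, the cyclobutyl member's to -22.3 kcal/mol, so that the isopropyl member lies 2.8 kcal/mol lower. Run the cyclobutyl member's reaction forwards and the isopropyl member's backwards, on paper: the energy of that exchange is the cyclobutyl member's reaction energy less the isopropyl member's. From M06-2X/def2-TZVP to ωB97M-V/def2-TZVP, +0.2 kcal/mol is the shift of the isopropyl member's reaction energy and +0.2 kcal/mol that of the cyclobutyl member's; the difference is +2.8 kcal/mol both times: unchanged to the tenth. From 134 reactions of this class 182 pairs were formed and counted: one reaction energy shifts by 0.3 kcal/mol and a pair's difference by 0.2 kcal/mol (median sizes); in eight pairs out of ten the difference changes by 0.3 kcal/mol at most; a lower member is named at M06-2X/def2-TZVP in 128 pairs; at ωB97M-V/def2-TZVP that member stays lower in 113, gives way in none, and the call is too close in 15; the pairs counted for the class include this pair. For a pair of the class that was not counted, take the difference at ωB97M-V/def2-TZVP to be its value at M06-2X/def2-TZVP: within 0.3 kcal/mol of that value eight times out of ten; of the 128 ranked pairs the ranking survives in 113; for a single reaction energy the median shift is 0.3 kcal/mol: above a difference's 0.2 kcal/mol, yet under twice that; the 0.3 kcal/mol reflects how the differences scatter, not how accurate either level is. The rule holds exactly here: the difference is the same to the tenth at both settings; the isopropyl member stays the lower member, at M06-2X/def2-TZVP and at ωB97M-V/def2-TZVP.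

How often such an estimate holds was counted on some computed cases of the class; for further cases it may hold less often.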